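Let us start at the board with `O=C[C:3]1([C:4](=O)[N:5]=[N+:7]=[N-:2])CC1>>[N:2]#[N:7].O=C[C:3]1([N:5]=[C:4]=O)CC1`. We see a three-membered ring of carbon atoms. One corner of it, C3, carries a formyl group and the carbonyl carbon C4. C4 holds its oxygen and the azide chain, with N5 bonded to C4, then N7, then the terminal N2. On the right we have free dinitrogen and an isocyanate, with N5 now bonded to C3. So C3-N5 forms, C3-C4 breaks and N5-N7 breaks, while C4-N5 rises to a double bond and N2-N7 to a triple bond.

As drawn, from left to right, this step is a Curtius rearrangement.

What should all that cost us? From these structures one would expect a single concerted motion, with C3 sliding from C4 onto N5 as the dinitrogen stretches away. The forecaster reasoned that the bent ring bonds should ease the migration of C3. The forecaster expected the formyl group on C3 to push the barrier back up. The forecaster judged that the azide should reach the needed conformation cheaply. The forecaster argued that the release of dinitrogen and the new carbon-nitrogen double bond of the isocyanate should carry the step downhill.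

Barriers are counted from the reactant at its lowest located minimum; unless something else is named they are given in electronic energy, in the gas phase, at ωB97M-V/def2-TZVP//B3LYP-D3(BJ)/def2-SVP. With that agreed, how high is the climb? The climb to the saddle point comes out as a barrier of 31.7 kcal/mol in electronic energy above the reactant at its lowest located minimum at ωB97M-V/def2-TZVP//B3LYP-D3(BJ)/def2-SVP in the gas phase. The blind forecast of 28.0 kcal/mol for the barrier in electronic energy above the reactant at its lowest located minimum at ωB97M-V/def2-TZVP//B3LYP-D3(BJ)/def2-SVP in the gas phase came out 3.7 kcal/mol too low.

Now we keep every geometry where it stands and change only the method that evaluates the energy. With the saddle point and the minima on both sides kept as optimised at B3LYP-D3(BJ)/def2-SVP, the barrier in electronic energy above the reactant at its lowest located minimum in the gas phase comes to 40.3 kcal/mol at B3LYP-D3(BJ)/def2-SVP, 35.1 kcal/mol at B3LYP/6-31G(d), 36.2 kcal/mol at M06-2X/def2-TZVP and 31.7 kcal/mol at ωB97M-V/def2-TZVP. We can also take two of these methods one at a time. Set against B3LYP-D3(BJ)/def2-SVP, B3LYP/6-31G(d)//B3LYP-D3(BJ)/def2-SVP lowers the barrier, counted from the reactant at its lowest located minimum, by 5.2 kcal/mol, both in electronic energy in the gas phase. Next on the board, set against B3LYP-D3(BJ)/def2-SVP, M06-2X/def2-TZVP//B3LYP-D3(BJ)/def2-SVP lowers the barrier, counted from the reactant at its lowest located minimum, by 4.2 kcal/mol, both in electronic energy in the gas phase.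

Where does the step lead, once the dinitrogen has left? The calculation arrives at a -51.6 kcal/mol reaction energy in electronic energy between the minima at the two ends of the path at ωB97M-V/def2-TZVP//B3LYP-D3(BJ)/def2-SVP in the gas phase. Beside it we write a -43.8 kcal/mol reaction energy in electronic energy between the minima at the two ends of the path at B3LYP-D3(BJ)/def2-SVP in the gas phase. The third entry is a -52.1 kcal/mol reaction energy in electronic energy between the separate, relaxed molecules of the two sides at ωB97M-V/def2-TZVP//B3LYP-D3(BJ)/def2-SVP in the gas phase. As for the overall balance of the step, the blind forecast of -22.0 kcal/mol for the reaction energy in electronic energy between the separate, relaxed molecules of the two sides at ωB97M-V/def2-TZVP//B3LYP-D3(BJ)/def2-SVP in the gas phase came out 30.1 kcal/mol too high.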